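Read as drawn, the reactant `Fc1ccccc1[C:7]1=[C:1](C(F)(F)F)[CH2:4][N:8]=[N:9][CH2:5]1` bears its two substituents on the carbons of its one alkene double bond, C1 and C7. C1 carries a trifluoromethyl group. C7 carries a phenyl ring with a fluorine on the ring carbon next to the point of attachment. The atoms that give up the nitrogens, C4 and C5, are methylene carbons with two hydrogens each and no substituent of their own: C4 is bonded to C1, and C5 is bonded to C7. The two methylene carbons thus differ in their neighbours: the trifluoromethyl group stands one carbon away from C4, the fluorinated phenyl ring one carbon away from C5. The two nitrogens, N8 and N9, stand between C4 and C5 and carry no substituent; N8 is bonded to C4, N9 is bonded to C5, and a double bond joins them as drawn. Counting round, C7, C1, C4, N8, N9 and C5 make a six-membered ring.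

The whole step as drawn is `Fc1ccccc1[C:7]1=[C:1](C(F)(F)F)[CH2:4][N:8]=[N:9][CH2:5]1>>Fc1ccccc1[C:7]([C:1](C(F)(F)F)=[CH2:4])=[CH2:5].[N:8]#[N:9]`, and its two products are the diene `C=C(C(=C)C(F)(F)F)c1ccccc1F` and dinitrogen `N#N`. The step drawn here, read from left to right, is a retro-Diels-Alder loss of dinitrogen from a 3,6-dihydropyridazine to a diene.

Two bonds break in this step, C4-N8 and C5-N9. No bond is drawn between atoms that were unbonded in the reactant: the remaining changes are changes of order between atoms already joined. C4-C1 rises to a double bond. C7-C5 rises to a double bond. C1-C7, the alkene double bond of the reactant, drops to a single bond. N8-N9 rises to the triple bond of dinitrogen. The chain C4, C1, C7, C5 stays in one piece as the carbon backbone of the diene, with C4 and C5 as its terminal methylene carbons and C1 and C7 as its inner carbons. The trifluoromethyl group stays on C1 and the fluorinated phenyl ring stays on C7, so the diene carries them on adjacent carbons, as the reactant does. N8 and N9 leave as one molecule, and the six-membered ring of the reactant survives in neither product.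

Energies are electronic, at B3LYP-D3(BJ)/def2-SVP in the gas phase, counted from the minimum at the reactant end of the path; how far a bond has come means the share made of its change in Wiberg bond order between the path's two ends. The step has a barrier of 12.0 kcal/mol and a reaction energy of -30.7 kcal/mol. At the saddle point C4-N8 measures 1.81 Å (bond order 0.59) and C5-N9 measures 1.85 Å (bond order 0.57). The 274 steps of its class, computed alike, have a median of 38% for how far the two breaking bonds have come at the saddle point, and eight of ten lie between 35% and 41%; here it is 40% on the mean: this step lies at the upper edge of that span, within a point of its end. Halved at the median of their reaction energies, -31.5 kcal/mol, these steps show a median of 38% at the saddle points of the more downhill half and of 39% in the other half: within a point of each other: in this class the two halves do not part; this step is of the less downhill half. Three classes computed alike, in the order of their median reaction energies, each with that median and with the median of how far the bonds have come at its saddle points: this step's own class, 274 steps: -31.5 kcal/mol, 38%; 66 steps of the kind a transfer of two hydrogens from formic acid to a carbonyl group, drawn as one step: -17.7 kcal/mol, 42%; 508 steps of the kind a [1,5]-sigmatropic hydrogen shift: -3.4 kcal/mol, 49%. A next step of this step's class has 3 points to allow for around the class's median: eight of ten or more of its steps keep within that. With the geometries unchanged, a better level, ωB97M-V/def2-TZVP, gives this step a reaction energy of -36.1 kcal/mol. At ωB97M-V/def2-TZVP the median reaction energy for this step's class would be about -36 kcal/mol in place of -31.5 kcal/mol.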